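The forecaster reasoned from `[CH2:6]=[NH+:1][CH2-:3].CN(C)C(=O)[C:8]#[CH:7]>>CN(C)C(=O)[C:8]1=[CH:7][CH2:6][NH:1][CH2:3]1` that the two carbon ends of the ylide would be electronically equivalent, and that the alkyne would decide how the two new bonds differ.

As drawn, from left to right, this step is a 1,3-dipolar cycloaddition of an azomethine ylide to an alkyne.

Partner A is `[CH2:6]=[NH+:1][CH2-:3]`, which bears N1, C3 and C6, and partner B is `[CH:7]#[C:8]C(=O)N(C)C`, which bears C7 and C8.

As drawn, N1 stands between C6 and C3 in partner A, and it bears a formal positive charge while C3 bears a formal negative one. C7 and C8 are the two carbons of the triple bond, and the dimethylamide group stands on C8. Two bonds form, C6-C7 and C3-C8, and a ring of five atoms closes with N1 in it. The drawn product keeps a double bond between C7 and C8, and the C6-N1 double bond becomes a single bond.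

What would have to be known to turn that first thought into lengths? The forecaster pictured the ylide as a high-lying and electron-rich dipole. The forecaster reasoned that the carbonyl group would lower the empty orbital of the alkyne and polarize it. It reasoned that the largest coefficient of that orbital should sit on C7, at the end remote from the carbonyl. C6-C7 should therefore run ahead as the bond to the more electrophilic carbon, and C3-C8 should lag at the carbon next to the carbonyl group. C6-C7 was expected to be noticeably shorter than C3-C8 at the transition state.

And how high would the climb be? The forecaster reasoned that the frontier orbital gap between the two molecules would be small, and that the electronic barrier should be low. Counting from the pre-formed complex should remove most of the translational cost, but some entropic penalty should remain as the partners lock into place. The forecaster concluded that the transition state should come early, with long forming bonds and the ring still open.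

Each of these questions now goes to the calculation. Is there a saddle point between the two ends of the path, and what moves in it? The calculation locates a transition state with a single imaginary frequency of 214i cm-1. C6-C7 makes up 70% of the stretching of the two forming bonds in the imaginary mode, and C3-C8 makes up 30% of the stretching of the two forming bonds in the imaginary mode.

How long are the forming bonds at that point? The optimised structure has C6-C7 measuring 2.49 Å at the transition state. The forecast of 2.20 Å for C6-C7 was 0.29 Å too short. The other forming bond stands at C3-C8 measuring 2.64 Å. The forecast of 2.50 Å for C3-C8 was 0.14 Å too short, which counts as a hit. For scale, the closed ring has C6-C7 measuring 1.51 Å at the product end of the path and C3-C8 measuring 1.52 Å.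

Lengths alone leave open how much bonding exists at the saddle point, so a measure of it is needed. Bond orders are Wiberg bond orders in the IAO basis and charges are IAO charges, at B3LYP-D3(BJ)/def2-SVP. The computed structure has C6-C7 with a bond order of 0.21 at the transition state and C3-C8 with a bond order of 0.13. What of the bonds present from the start? Here the values are C6-N1 with a bond order of 1.35, C7-C8 with a bond order of 2.63 and N1-C3 with a bond order of 1.40. How much of the road has been covered? C6-C7 has covered 20% of the way to its product bond order, and C3-C8 has covered 13% of the way to its product bond order. The two forming bonds have made 17% of their change in bond order on average. The blind forecast that the transition state would be early holds: the saddle point is early.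

Has charge moved between the partners by then? Partner A has given up 0.18 e of charge at the transition state, and partner B has taken up 0.18 e of charge at the transition state.

That leaves the energies, and a convention has to be fixed before any of them can be read. What follows is free energy (low modes after Grimme, 1 atm) at ωB97X-D/def2-TZVP on geometries from B3LYP-D3(BJ)/def2-SVP in the gas phase, with each barrier counted from the complex of the two partners, wherever nothing else is named. Between the two ends of the path the calculation assigns a reaction energy of -71.3 kcal/mol at ωB97X-D/def2-TZVP//B3LYP-D3(BJ)/def2-SVP in the gas phase, in free energy (low modes after Grimme, 1 atm), between the minima at the two ends of the path. What must be climbed on the way there? The step faces a barrier of 8.0 kcal/mol at ωB97X-D/def2-TZVP//B3LYP-D3(BJ)/def2-SVP in the gas phase, in free energy (low modes after Grimme, 1 atm), above the complex of the two partners. The blind forecast of 12.0 kcal/mol for the barrier in free energy (low modes after Grimme, 1 atm) above the complex of the two partners at ωB97X-D/def2-TZVP//B3LYP-D3(BJ)/def2-SVP in the gas phase was 4.0 kcal/mol too high.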